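The reactant `C/C=C(/C)NC(=O)O` is a carbamic acid whose nitrogen sits on an alkene carbon. With labels it is `C/[CH:4]=[C:3](/C)N[C:9](O)=[O:5]`. C3 carries a methyl group and the nitrogen. C4 carries a methyl group and one hydrogen. C9 is the carbonyl carbon, bonded to the nitrogen, to a hydroxyl group and to the carbonyl oxygen O5. A single nitrogen atom therefore links C3 and C9. In the product `C[CH:4]1[O:5][C:9]2(O)N[C:3]21C` two new bonds appear: C9-C3 forms and C4-O5 forms. C3, C4, O5 and C9 thus make a ring of four atoms, and the reacting atoms at the transition state form that same ring of four. C9, the nitrogen and C3 make a ring of three atoms that shares the C9-C3 edge with it. The alkene bond C3-C4 drops to a single bond, and the carbonyl bond C9-O5 drops to a single bond.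

From the structures alone, the forecaster reasoned that the two small fused rings should place the product high above the reactant. It reasoned that a thermal four-centre addition of an alkene to a carbonyl group should be electronically disfavoured, so the barrier should be high. The forecaster concluded that such an uphill step should have a late transition state. On the sequence, the forecaster argued that the one-atom tether would keep C9 and C3 near each other, so that their bond should change before the other one. The forecaster thought that the carbon-oxygen closure would have to wait for C3 to pyramidalize. It therefore expected one transition state, with a path that would divide into a carbon-carbon stage and then a carbon-oxygen stage.

Two conventions come before the numbers. For the energies, unless something else is named, an energy here is an electronic energy at B3LYP-D3(BJ)/def2-SVP in the gas phase, and a barrier is counted from the minimum at the reactant end of the path. For the bonds, charges are IAO charges and bond orders are Wiberg bond orders in the IAO basis.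

The place to look near the reactant end is the pair of distances across the future four-membered ring: 5% into the stretch of the path in which the bonds change, the electronic energy at B3LYP-D3(BJ)/def2-SVP in the gas phase stands at 59.0 kcal/mol above the minimum at the reactant end of the path; C9-C3 is 1.94 Å long (bond order 0.09), C4-O5 is 2.29 Å long (0.04). The next thing to look at is the top of the profile. There the calculation gives a 93.6 kcal/mol barrier in electronic energy above the minimum at the reactant end of the path at B3LYP-D3(BJ)/def2-SVP in the gas phase. On the same geometries it gives a 90.9 kcal/mol barrier in electronic energy above the minimum at the reactant end of the path at ωB97M-V/def2-TZVP//B3LYP-D3(BJ)/def2-SVP in the gas phase. On the height: the blind forecast of 62.0 kcal/mol for the barrier in electronic energy above the minimum at the reactant end of the path at B3LYP-D3(BJ)/def2-SVP in the gas phase came out 31.6 kcal/mol too low.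

Where on the path does this maximum stand? The calculation finds that the transition state comes at 51% of the stretch of the path in which the bonds change. On its position: the blind forecast that the transition state would be late does not hold: judged by how far the bond changes have come, the transition state is central.

How do the two new bonds share the path? By the calculation, C9-C3 is half changed at 44% of the stretch of the path in which the bonds change, and C4-O5 is half changed at 56% of that stretch. On the sequence: the blind forecast that C9-C3 would change before C4-O5 along the path has the numbers leaning in its favour: they put C9-C3 ahead, though not by enough on every measure for a firm call. On the shape of the path: the forecast that the path would run in two stages does not hold: the path runs in one stage.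

What remains is the product end, where the same two distances and the energy are the things to read: 98% into the stretch of the path in which the bonds change, the electronic energy at B3LYP-D3(BJ)/def2-SVP in the gas phase stands at 72.5 kcal/mol above the minimum at the reactant end of the path; C9-C3 is 1.47 Å long (bond order 0.89), C4-O5 is 1.65 Å long (0.82).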